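As drawn, the step is `CCC/[C:8]([CH2:1]CC)=[O+:2]/[O-:4]>>CCC/[C:8](=[CH:1]/CC)[O:2][OH:4]`. In the reactant, C8 carries a propyl group and is doubly bonded to O2, which bears the positive charge and is joined to O4, which bears the negative charge. C1 stands next to C8, carries an ethyl group, and holds H1 as one of its two hydrogens. In the product, the former H1 sits on O4. The H1-O4 bond forms and the H1-C1 bond breaks. In the same step, C1-C8 rises to a double bond and C8-O2 drops to a single bond. The step drawn here, read from left to right, is a 1,4-shift of a hydrogen from the syn alkyl group of a carbonyl oxide to its end oxygen.

The forecaster reasoned that O4 would be electron rich and basic, ready to take up H1. It thought the cyclic arrangement of O4, O2, C8, C1 and H1 comfortable for moving the hydrogen, with H1 travelling only a short distance. An ethyl chain on C1 should weaken the carbon-hydrogen bond a little and should give a more substituted double bond, so the forecaster expected a climb somewhat lower than for a hydrogen taken from a methyl group. The forecaster judged that the barrier should lie above a simple conformational change and below typical homolytic steps. The forecaster argued that a charge-separated carbonyl oxide would give a stable closed-shell peroxide with ordinary covalent bonds, and it expected the reaction to release energy.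

What remains is to say which barrier is meant. Barriers are counted from the reactant at its lowest located minimum; unless something else is named they are given in electronic energy, in the gas phase, at ωB97M-V/def2-TZVP//B3LYP-D3(BJ)/def2-SVP. The calculation gives a barrier of 18.6 kcal/mol in electronic energy above the reactant at its lowest located minimum at ωB97M-V/def2-TZVP//B3LYP-D3(BJ)/def2-SVP in the gas phase. On the height of this saddle point, the blind forecast of 16.0 kcal/mol for the barrier in electronic energy above the reactant at its lowest located minimum at ωB97M-V/def2-TZVP//B3LYP-D3(BJ)/def2-SVP in the gas phase came out 2.6 kcal/mol too low.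

The same saddle point can be read at other levels. On the geometries optimised at B3LYP-D3(BJ)/def2-SVP, the saddle point's and those of the minima on both sides, the barrier in electronic energy above the reactant at its lowest located minimum in the gas phase comes to 18.4 kcal/mol at B3LYP-D3(BJ)/def2-SVP, 20.9 kcal/mol at B3LYP/6-31G(d), 21.1 kcal/mol at B3LYP-D3(BJ)/6-31G(d), 21.1 kcal/mol at ωB97X-D/6-311+G(d,p) and 18.6 kcal/mol at ωB97M-V/def2-TZVP. Taken one level at a time, going from B3LYP-D3(BJ)/def2-SVP to B3LYP/6-31G(d)//B3LYP-D3(BJ)/def2-SVP, in electronic energy in the gas phase, raises the barrier, counted from the reactant at its lowest located minimum, by 2.5 kcal/mol. In the same comparison, going from B3LYP-D3(BJ)/def2-SVP to B3LYP-D3(BJ)/6-31G(d)//B3LYP-D3(BJ)/def2-SVP, in electronic energy in the gas phase, raises the barrier, counted from the reactant at its lowest located minimum, by 2.7 kcal/mol. Likewise, going from B3LYP-D3(BJ)/def2-SVP to ωB97X-D/6-311+G(d,p)//B3LYP-D3(BJ)/def2-SVP, in electronic energy in the gas phase, raises the barrier, counted from the reactant at its lowest located minimum, by 2.7 kcal/mol.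

The path closes with a -13.7 kcal/mol reaction energy in electronic energy between the minima at the two ends of the path at ωB97M-V/def2-TZVP//B3LYP-D3(BJ)/def2-SVP in the gas phase. The same path carries a -12.5 kcal/mol reaction energy in electronic energy between the minima at the two ends of the path at B3LYP-D3(BJ)/def2-SVP in the gas phase. The step also comes with a -16.9 kcal/mol reaction energy in electronic energy between the separate, relaxed molecules of the two sides at ωB97M-V/def2-TZVP//B3LYP-D3(BJ)/def2-SVP in the gas phase. The blind forecast of -18.0 kcal/mol for the reaction energy in electronic energy between the separate, relaxed molecules of the two sides at ωB97M-V/def2-TZVP//B3LYP-D3(BJ)/def2-SVP in the gas phase came out 1.1 kcal/mol too low, which counts as a hit.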